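`FC(F)(F)c1ccc([N:4]=[N+:6]=[N-:3])cc1.N#CC[CH:8]=[CH2:5]`

As drawn, a benzene ring carrying a trifluoromethyl group stands on the azide nitrogen N4, and a cyanomethyl group stands on the alkene carbon C8: `FC(F)(F)c1ccc([N:4]=[N+:6]=[N-:3])cc1.N#CC[CH:8]=[CH2:5]>>N#CC[C@H:8]1[N:3]=[N:6][N:4](c2ccc(C(F)(F)F)cc2)[CH2:5]1`. The step drawn here, read from left to right, is a 1,3-dipolar cycloaddition of an azide to an alkene.

The azide `[N-:3]=[N+:6]=[N:4]c1ccc(C(F)(F)F)cc1` is a chain of three nitrogen atoms. N4 bears the aryl ring, N6 in the middle of the chain carries the formal positive charge, and N3 at the end carries the formal negative charge and has no substituent. On the ring, the trifluoromethyl group is para to N4. The alkene `[CH2:5]=[CH:8]CC#N` has two different ends: C5 is a methylene end with two hydrogens, whereas C8 bears one hydrogen and the cyanomethyl group. A methylene carbon separates the cyano group from C8, and neither the cyano group nor the trifluoromethyl group is among the reacting atoms.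

Two bonds form. N4-C5 joins the aryl-bearing nitrogen to the methylene end of the alkene, and N3-C8 joins the unsubstituted end of the azide to the carbon that bears the cyanomethyl group. N4-N6 drops to a single bond, and C5-C8 drops to a single bond. The product `N#CC[C@@H:8]1[CH2:5][N:4](c2ccc(C(F)(F)F)cc2)[N:6]=[N:3]1` contains a new five-membered ring made up of N3, N6, N4, C5 and C8, with a double bond drawn between N3 and N6 and no formal charges. In this ring, N4 bears the aryl group, C5 is a methylene carbon, and C8 is a stereocentre bearing hydrogen and the cyanomethyl group.

Counted from the separated molecules: electronic energies, gas phase, geometries from B3LYP-D3(BJ)/def2-SVP throughout. At B3LYP/def2-SVP this step's barrier is 20.2 kcal/mol, at B3LYP-D3(BJ)/def2-SVP 12.0 kcal/mol: a move by -8.2 kcal/mol. Over 443 steps of the class, computed alike, that change has a median of -7.8 kcal/mol; its middle eight tenths run from -9.4 kcal/mol to -6.3 kcal/mol: this step lies inside that span. In eight of ten or more of these steps the class's median, added to the barrier at B3LYP/def2-SVP, gave the barrier at B3LYP-D3(BJ)/def2-SVP to within 1.6 kcal/mol: on a next step of the class computed alike allow for that much. Held against this step: the sum, 12.4 kcal/mol, lies 0.4 kcal/mol from the barrier at B3LYP-D3(BJ)/def2-SVP, 12.0 kcal/mol: inside the allowance.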